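On the left of `C[C:3](=[S:2])[O:7][c:8]1cccc(Cl)c1>>C[C:3]([S:2][c:8]1cccc(Cl)c1)=[O:7]`, a methyl group sits on C3, and C3 also bears S2 through a double bond and O7 through a single bond. The step drawn here, read from left to right, is a 1,3 shift of an aryl group from oxygen to sulfur in O-aryl thiono compounds. O7 links C3 to the aryl group, whose ring of six carbon atoms is attached through C8. S2 is terminal, with C3 as its sole neighbour. Two ring carbons flank C8, each bearing a hydrogen atom, and a chlorine atom stands on the next ring carbon along one side, meta to C8. Reactant and product are both drawn as neutral molecules with no formal charges. Between the two structures, C8-O7 breaks and C8-S2 forms. O7-C3 rises to a double bond, and C3-S2 drops to a single bond. In the product, S2 bears C3 and C8 and stands as the bridge between the carbonyl carbon and the ring. O7 is now the terminal atom, bonded to C3 alone, and C8 bears S2 in place of O7. One level throughout, B3LYP-D3(BJ)/def2-SVP, geometries and harmonic frequencies included; 298.15 K, an ideal gas at 1 atm; in this class one molecule passes through the saddle point; each barrier is taken from the reactant at its lowest located minimum. To the electronic barrier are added the changes in zero-point energy and thermal enthalpy and the entropy term, which is minus the temperature times the change in entropy. This step shows 41.4 kcal/mol as electronic barrier and 39.9 kcal/mol in free energy, hence a correction of -1.5 kcal/mol. The corrections of 253 counted steps of the class have a median of -1.1 kcal/mol; four fifths lie from -1.8 kcal/mol to -0.4 kcal/mol; the step told here lies inside that range. With only the electronic barrier of a further step in hand: take off 1.1 kcal/mol, keep 0.7 kcal/mol as margin; at least four of five counted steps lay inside. Here: 41.4 kcal/mol less 1.1 kcal/mol leaves 40.3 kcal/mol, against 39.9 kcal/mol computed: 0.4 kcal/mol apart, inside the margin.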